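Let us begin with the drawing, and with the groups on and next to the reacting atoms: `CO[C:1](C)=[C:5]=O.COC(=O)[CH:2]=[O:3]>>COC(=O)[C@H:2]1[C@:1](C)(OC)[C:5](=O)[O:3]1`. The step drawn here, read from left to right, is a [2+2] cycloaddition of a ketene with a carbonyl compound to a beta-lactone.

What do you see on the left? You see two separate molecules. The ketene is `CO[C:1](C)=[C:5]=O`, and its two reacting carbons, C1 and C5, are joined by a double bond. A methoxy group and a methyl group both sit on C1, and you find no hydrogen on that carbon. The carbonyl compound is `COC(=O)[CH:2]=[O:3]`, an aldehyde with a double bond between C2 and O3. One hydrogen and a methyl ester group sit on C2.

And on the right? You see one molecule, the beta-lactone `COC(=O)[C@@H:2]1[O:3][C:5](=O)[C@@:1]1(C)OC`. Which bonds are new? C1-C2 forms, joining the ketene carbon that bears the methoxy group to the aldehyde carbon. C5-O3 forms, joining the central ketene carbon to the aldehyde oxygen. What is gone from the left side? C1-C5 drops to a single bond, and C2-O3 drops to a single bond. Each of these atom pairs stays joined, and a ring of four atoms closes, made of C1, C2, O3 and C5. What does the drawing add at C1 and C2? Each is a stereocentre in the product, with its configuration given in the structure.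

Geometries, harmonic frequencies and energies are all computed at B3LYP-D3(BJ)/def2-SVP in the gas phase; the class is one in which two molecules become one; each reaction energy is the difference between the separate, relaxed molecules of the two sides: what the product side has, less what the reactant side has. The electronic reaction energy of this step, -46.8 kcal/mol, becomes -42.3 kcal/mol with zero-point energy: the correction amounts to +4.5 kcal/mol. The correction is a change in zero-point energy, the energy that every vibration keeps even at absolute zero: two molecules end as one, so free motion has turned into further vibrations, and the product side holds more zero-point energy. Over 22,029 computed steps of every class in which two molecules become one (up to 28 non-hydrogen atoms), the corrections have their median at +4.5 kcal/mol; +3.4 kcal/mol to +5.6 kcal/mol holds four in five; for a similar step of a class not counted here: add 4.5 kcal/mol to its electronic reaction energy; margin 1.1 kcal/mol. That count is mostly of cycloadditions, though, and a whole class of any kind can lie outside its margin. Set apart as this class, 383 counted steps show a median correction of +4.8 kcal/mol, with +4.2 kcal/mol to +5.2 kcal/mol for four in five; the step told here stands inside that range. The finer rule puts the reaction energy with zero-point energy of a further step of the class at its electronic reaction energy plus 4.8 kcal/mol, margin 0.6 kcal/mol, as far as that range reaches from the median; both margins are on the correction between the two kinds of energy, neither on the level's own error. On this step the rule by the count of molecules gives -42.3 kcal/mol, which is the computed value to the tenth. The class's rule on this step: -46.8 kcal/mol plus 4.8 kcal/mol gives -42.0 kcal/mol, 0.3 kcal/mol from the computed -42.3 kcal/mol, inside the class's margin of 0.6 kcal/mol; the nearer estimate is the coarser one.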